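`C[C@@H:9]1[CH:5]=[C:4](c2ccccc2Cl)[CH2:3][C:7](=O)[O:8]1`

Two bonds of the ring have to break, C3-C7 and C9-O8, and no bond forms between atoms that are unconnected in the reactant. The whole change is drawn as `C[C@@H:9]1[CH:5]=[C:4](c2ccccc2Cl)[CH2:3][C:7](=O)[O:8]1>>C/[CH:9]=[CH:5]\[C:4](c1ccccc1Cl)=[CH2:3].O=[C:7]=[O:8]`. The reactant, `C[C@@H:9]1[CH:5]=[C:4](c2ccccc2Cl)[CH2:3][C:7](=O)[O:8]1`, is a six-membered cyclic ester with one carbon-carbon double bond in its ring. The ring oxygen O8 is bonded to the carbonyl carbon C7 and to C9. C9 is a stereogenic carbon that carries a methyl group and one hydrogen, and its other ring neighbour is C5. C5 bears one hydrogen and is joined by the ring double bond to C4. C4 bears an ortho-chlorophenyl group, and its other ring neighbour is the methylene carbon C3, which is bonded to C7. Three further bonds change in the opposite sense from the one between C4 and C5: C3-C4 rises to a double bond, C5-C9 rises to a double bond, and O8-C7 rises to a double bond. C4-C5 drops to a single bond. The two products are the open-chain diene `[CH2:3]=[C:4](/[CH:5]=[CH:9]\C)c1ccccc1Cl` and carbon dioxide, `O=[C:7]=[O:8]`. Carbon dioxide contains C7, O8 and the carbonyl oxygen of the ester. The four-carbon chain of the diene runs C3, C4, C5, C9. The methylene carbon C3 is its unsubstituted terminal carbon and keeps both hydrogens. The ortho-chlorophenyl group stays on C4, now an inner carbon of the diene. C5 keeps its hydrogen. The methyl group stays on C9, at the far end of the chain, and C9 keeps its hydrogen. In the drawn product, the methyl group and C4 stand on the same side of the double bond between C5 and C9.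

A card of this reaction's class is counted over 55 reactions that we have computed ourselves, each with a path that joins its two ends; each is, as drawn, a retro-hetero-Diels-Alder loss of carbon dioxide from a 3,6-dihydro-2-pyranone to a diene; all of them are computed here along the path that forms the new stereogenic double bond in the (Z) form, and start from a 3,6-dihydro-2-pyranone with groups at position 6 and on the double bond; the card was counted without this reaction, of which the same holds. At ωB97M-V/def2-TZVP//B3LYP-D3(BJ)/def2-SVP in the gas phase, all energies are electronic; a barrier counts from the minimum at the reactant end of the path. Eight of ten barriers of the card lie between 42.1 kcal/mol and 50.2 kcal/mol; the median, 46.4 kcal/mol, is the estimate for this reaction. Tried on its own members, each left out in turn, the median of the others misses the calculated barrier by 2.9 kcal/mol on the mean; 31% of these estimates lie within two kcal/mol. Calculated, this reaction's barrier is 46.7 kcal/mol. That lies inside the span of the card's middle eight tenths. The estimate is 0.3 kcal/mol too low; this miss is smaller than the card's mean error, 2.9 kcal/mol. At the saddle point, C3-C7 measures 1.72 Å to 1.79 Å in eight of ten of the card's reactions; the estimate, their median, is 1.76 Å, the calculated length 1.72 Å, 0.04 Å apart; C9-O8 measures 2.19 Å to 2.29 Å in eight of ten of the card's reactions; the estimate, their median, is 2.25 Å, the calculated length 2.29 Å, 0.04 Å apart. Judged by how far the bond changes have come, the transition state is central.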